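`Cl[C:6]1=[CH:7]CC[CH:4]=[CH:8]1.O=[N+]([O-])[CH:2]=[CH2:3]`

Student: If a paper quotes a barrier for this cycloaddition, how far does that number depend on the level it was taken at?

Tutor: Start with the ring of atoms in which the bonds change: C7, C6, C8, C4, C2 and C3, a ring of six reacting atoms at the saddle point, which has the exo shape. Four of them belong to the diene `Cl[C:6]1=[CH:7]CC[CH:4]=[CH:8]1`, whose chlorine sits on C6. The other two, C2 and C3, are the double bond of `O=[N+]([O-])[CH:2]=[CH2:3]`, with the nitro group on C2. Two bonds form: C7-C3 forms and C4-C2 forms. Inside the diene, C7-C6 drops to a single bond and C8-C4 drops to a single bond, while C6-C8 rises to a double bond. In the alkene, C3-C2 drops to a single bond. What comes out is the bicyclic product `O=[N+]([O-])[C@H]1C[C@H]2CC[C@@H]1C=C2Cl`.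

The saddle point and the minima on both sides were optimised once, and every other level is a single point on those geometries. How high is the barrier at each of these levels? What does each give for the reaction energy? How large is the shift of each barrier against the geometry's own level?

A convention comes before any energy: the level is B3LYP-D3(BJ)/def2-SVP in the gas phase and the energies are given in electronic energy, unless something else is named; a barrier is counted from the separated molecules. The barriers come next, and on the geometries optimised at B3LYP-D3(BJ)/def2-SVP, the saddle point's and those of the minima on both sides, the barrier in electronic energy above the separated molecules in the gas phase comes to 6.7 kcal/mol at B3LYP-D3(BJ)/def2-SVP, 17.1 kcal/mol at B3LYP/def2-SVP, 10.2 kcal/mol at M06-2X/6-31G(d), 13.8 kcal/mol at M06-2X/def2-TZVP and 15.3 kcal/mol at ωB97M-V/def2-TZVP.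

Now the reaction energies, taken by the same order of names. The geometry's own level has a reaction energy in electronic energy between the separate, relaxed molecules of the two sides at B3LYP-D3(BJ)/def2-SVP in the gas phase that comes to -42.9 kcal/mol. The same geometries yield a reaction energy in electronic energy between the separate, relaxed molecules of the two sides at B3LYP/def2-SVP//B3LYP-D3(BJ)/def2-SVP in the gas phase that comes to -33.6 kcal/mol. Next stands a reaction energy in electronic energy between the separate, relaxed molecules of the two sides at M06-2X/6-31G(d)//B3LYP-D3(BJ)/def2-SVP in the gas phase that comes to -48.0 kcal/mol. Then there is a reaction energy in electronic energy between the separate, relaxed molecules of the two sides at M06-2X/def2-TZVP//B3LYP-D3(BJ)/def2-SVP in the gas phase that comes to -41.3 kcal/mol. The remaining single point has a reaction energy in electronic energy between the separate, relaxed molecules of the two sides at ωB97M-V/def2-TZVP//B3LYP-D3(BJ)/def2-SVP in the gas phase that comes to -43.9 kcal/mol.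

That leaves the shifts of the barrier. Going from B3LYP-D3(BJ)/def2-SVP to B3LYP/def2-SVP//B3LYP-D3(BJ)/def2-SVP, in electronic energy in the gas phase, raises the barrier, counted from the separated molecules, by 10.4 kcal/mol. Going from B3LYP-D3(BJ)/def2-SVP to M06-2X/6-31G(d)//B3LYP-D3(BJ)/def2-SVP, in electronic energy in the gas phase, raises the barrier, counted from the separated molecules, by 3.5 kcal/mol. Going from B3LYP-D3(BJ)/def2-SVP to M06-2X/def2-TZVP//B3LYP-D3(BJ)/def2-SVP, in electronic energy in the gas phase, raises the barrier, counted from the separated molecules, by 7.1 kcal/mol. Going from B3LYP-D3(BJ)/def2-SVP to ωB97M-V/def2-TZVP//B3LYP-D3(BJ)/def2-SVP, in electronic energy in the gas phase, raises the barrier, counted from the separated molecules, by 8.6 kcal/mol.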